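4-pyridyl member: `O=[C:8]1[CH2:3][CH:1]=[CH:9][C@@H:2](c2ccncc2)[O:7]1>>O=[C:8]=[O:7].c1cc(/[CH:2]=[CH:9]\[CH:1]=[CH2:3])ccn1`

Cyclopentyl member: `O=[C:8]1[CH2:3][CH:1]=[CH:9][C@H:2](C2CCCC2)[O:7]1>>O=[C:8]=[O:7].C1CCC(/[CH:2]=[CH:9]\[CH:1]=[CH2:3])C1`

Read from left to right, both reactions drawn here are of one class: each is a retro-hetero-Diels-Alder loss of carbon dioxide from a 3,6-dihydro-2-pyranone to a diene.

One thing differs between the two structures: the group on C2, a 4-pyridyl group in the 4-pyridyl member and a cyclopentyl group in the cyclopentyl member. The 4-pyridyl group is a six-membered pyridine ring, joined through the carbon opposite its nitrogen; the cyclopentyl group is a saturated five-membered carbon ring. Everything else is shared. Each reactant is a six-membered cyclic ester with the ring atoms C8, C3, C1, C9, C2 and O7 in that order: C8 is the carbonyl carbon, C3 a methylene, C1 and C9 the two ends of a ring double bond, and C2 the ring carbon carrying the group and O7. In both members the drawing has two bonds breaking, C3-C8 and C2-O7, and no bond forming between atoms that were apart. C3-C1 rises to a double bond, C9-C2 rises to a double bond, C1-C9 drops to a single bond, and O7-C8 rises to a double bond. The changed group sits directly on a reacting atom, C2. Products: carbon dioxide, built from C8, O7 and the carbonyl oxygen, and an open-chain diene with C3 as its methylene end and the group on C2 at the other end.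

Every barrier below is an electronic energy in the gas phase; the geometries come from B3LYP-D3(BJ)/def2-SVP for both levels; which barrier is the lower is said only for gaps over 1.0 kcal/mol; both members' barriers are counted from the reactant at its lowest located minimum.

At B3LYP/def2-SVP, the 4-pyridyl member has a barrier of 40.2 kcal/mol and the cyclopentyl member one of 43.3 kcal/mol; the gap is 3.1 kcal/mol, and the lower barrier is the 4-pyridyl member's.

The 4-pyridyl member's barrier stands at 38.9 kcal/mol and the cyclopentyl member's at 43.4 kcal/mol at B3LYP-D3(BJ)/def2-SVP; the gap is 4.5 kcal/mol, and the lower barrier is the 4-pyridyl member's.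

With the change of level the 4-pyridyl member's barrier moves by -1.3 kcal/mol and the cyclopentyl member's by +0.1 kcal/mol; the cyclopentyl member's barrier less the 4-pyridyl member's makes a gap of +3.1 kcal/mol before the change and of +4.5 kcal/mol after, a move of 1.4 kcal/mol.

Among 387 counted pairs that 306 reactions of the class form, a single barrier moves by a median of 0.9 kcal/mol, the gap of a pair by a median of 0.4 kcal/mol, signs left aside; eight of ten gaps keep within 1.0 kcal/mol; where the gap is called at B3LYP/def2-SVP, in 253 pairs, the order holds at B3LYP-D3(BJ)/def2-SVP in 236, turns in none and is too close to call in 17; this pair is among those counted.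

As for a further pair of this class, what the gap is at B3LYP/def2-SVP serves as the estimate at B3LYP-D3(BJ)/def2-SVP, and 1.0 kcal/mol is what eight of ten keep within; a single barrier is another matter: its median move, 0.9 kcal/mol, is at least twice the gap's, 0.4 kcal/mol; how true either level is lies outside these numbers.

This pair's own move of the gap, 1.4 kcal/mol, lies beyond the 1.0 kcal/mol of eight in ten; and the order stands: the lower barrier is the 4-pyridyl member's at B3LYP/def2-SVP and at B3LYP-D3(BJ)/def2-SVP.

How often such an estimate holds was counted on some computed cases of the class; for further cases it may hold less often.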